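`Fc1ccccc1[C:9]#[N+:1][S-:7].FC(F)[C:2]#[CH:3]`

Two things stay fixed in both reactions: the chain of C9, N1 and S7, with a formal plus on N1 and a formal minus on S7, and the partner `[CH:3]#[C:2]C(F)F`, a terminal alkyne with a difluoromethyl group on C2. In both reactions, C9-C2 forms and S7-C3 forms. Each product carries a five-membered ring of three carbons, one nitrogen and one sulfur.

One thing differs: the group on C9, 2-fluorophenyl in one member and propyl in the other. It sits directly on a reacting atom, one that gains a bond in the step. What has to be known? Does this group alter the height of the barrier at all? Does it touch C9-C2 alone, or S7-C3 as well? And does it alter where the step ends?

Before any height can be judged, the terms need fixing: energies are given in electronic energy at ωB97M-V/def2-TZVP//B3LYP-D3(BJ)/def2-SVP in the gas phase, unless something else is named, and a barrier is counted from the separated molecules. For the barrier itself, going from the 2-fluorophenyl member to the propyl member lowers the barrier in electronic energy above the separated molecules at ωB97M-V/def2-TZVP//B3LYP-D3(BJ)/def2-SVP in the gas phase by 2.0 kcal/mol, from 8.2 kcal/mol to 6.2 kcal/mol. That figure leaves the structure at the top of the barrier still to be looked at.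

The group stands on C9. The bond to ask about next is C9-C2: how long is it in each saddle point? The calculation finds that C9-C2 at the transition state of the propyl member, 2.37 Å, is shorter than that bond at the transition state of the 2-fluorophenyl member, 2.41 Å. The other new bond starts from S7, with N1 between it and C9. Does its length move the same way, or the other way? At the sulfur end, S7-C3 at the transition state of the 2-fluorophenyl member, 2.62 Å, is shorter than that bond at the transition state of the propyl member, 2.68 Å.

Lengths are one measure, and a second one is needed. By bond order is meant the Wiberg bond order in the IAO basis, at B3LYP-D3(BJ)/def2-SVP. Which new bond has come further in the 2-fluorophenyl member? There, S7-C3 and C9-C2 are about equally far along at the transition state of the 2-fluorophenyl member. Set side by side, do the two members differ in this respect? The two members are about the same in the mean share of their change in bond order that the two forming bonds have made and the synchronicity, all at the transition state. And where on the path from the separated molecules to the ring does the saddle point stand? The transition state is early in both members.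

Where does the step end for each group? In the calculation, the reaction energy in electronic energy between the separate, relaxed molecules of the two sides at ωB97M-V/def2-TZVP//B3LYP-D3(BJ)/def2-SVP in the gas phase for the propyl member, -89.7 kcal/mol, is higher than that for the 2-fluorophenyl member, -91.6 kcal/mol. Does the gap between the two barriers hang on the method? Beside the figures above stands a second pair: the barrier in electronic energy above the separated molecules at B3LYP-D3(BJ)/def2-SVP in the gas phase for the 2-fluorophenyl member, 3.9 kcal/mol, is higher than that for the propyl member, 0.6 kcal/mol.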